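Reading `Clc1ccc([N:6]=[N+:7]=[N-:1])cc1.C[C:8]#[C:3]Br>>C[c:8]1[n:1][n:7][n:6](-c2ccc(Cl)cc2)[c:3]1Br`, the bonds to make are N6-C3 and N1-C8, and no bond breaks outright: N6-N7, N7-N1 and C3-C8 each still join the same two atoms in the product.

The step drawn here, read from left to right, is a 1,3-dipolar cycloaddition of an azide to an alkyne.

Take the azide partner as a chemist draws it. `[N-:1]=[N+:7]=[N:6]c1ccc(Cl)cc1` is a benzene ring with a chlorine on one carbon and the azide chain on the carbon opposite. That chain is three nitrogens in a row. N6 is bonded to the ring carbon, N7 is the middle atom with the formal plus charge, and N1 is the open end with the formal minus charge. Double bonds link N6 to N7 and N7 to N1.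

The other partner, `C[C:8]#[C:3]Br`, is a short bromoalkyne. C3 and C8 are joined by the triple bond, C3 carries the bromine and C8 carries a methyl group, so neither alkyne carbon has a hydrogen on it.

The labels also tell us which way round the two partners meet. The nitrogen that carries the aryl ring, N6, bonds to the carbon that carries bromine, C3. The open end of the azide, N1, bonds to the carbon that carries methyl, C8.

The product `C[c:8]1[n:1][n:7][n:6](-c2ccc(Cl)cc2)[c:3]1Br` has one new five-membered ring, a triazole made of three nitrogens and two carbons, closed by N6-C3 and N1-C8. The formal charges of the azide are gone, N6 bears the chlorophenyl group, C3 bears bromine and C8 bears methyl.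

Both barriers are electronic energies in the gas phase, counted from the separated molecules, on geometries from B3LYP-D3(BJ)/def2-SVP. From B3LYP-D3(BJ)/def2-SVP to B3LYP-D3(BJ)/def2-TZVP this step's barrier goes from 15.3 kcal/mol to 18.4 kcal/mol: by +3.1 kcal/mol. Over 131 steps of the class, computed alike, that change has a median of +3.6 kcal/mol; its middle eight tenths run from +3.0 kcal/mol to +4.9 kcal/mol: this step lies inside that span. In eight of ten or more of these steps the class's median, added to the barrier at B3LYP-D3(BJ)/def2-SVP, gave the barrier at B3LYP-D3(BJ)/def2-TZVP to within 1.3 kcal/mol: on a next step of the class computed alike allow for that much. On this step itself 15.3 kcal/mol with the median added gives 18.9 kcal/mol, 0.5 kcal/mol from the 18.4 kcal/mol at B3LYP-D3(BJ)/def2-TZVP: within that allowance; taken as it is, the barrier at B3LYP-D3(BJ)/def2-SVP misses that at B3LYP-D3(BJ)/def2-TZVP by 3.1 kcal/mol; this step is itself among the 131 steps counted.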